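The question is which bonds change in the step `CC(N(N)N)[CH2:8][OH:3]>>CC(N(N)N)[CH:8]=[O:3].[H][H]`, and what barrier that step has.

In the reactant `CC([CH2:8][OH:3])N(N)N` the reacting atoms belong to a hydroxymethyl group: C8 carries O3, H8 and a second hydrogen, and O3 carries H3. Next to C8 stands a carbon that bears a methyl group and a nitrogen, and that nitrogen bears two amino groups. The products as drawn are the aldehyde `CC(C=O)N(N)N` and molecular hydrogen `[H][H]`.

A hydrogen-hydrogen bond forms, a carbon-hydrogen bond breaks, a hydrogen-oxygen bond breaks and a carbon-oxygen single bond becomes a double bond: this pattern the step shares with the other members of its class, steps that start from one molecule, all from two public data sets, all recomputed at one level. Of a structure only the changing bonds, and which of them have an atom in common, decide on membership; 9 non-hydrogen atoms is the largest member's size.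

The reactant is one open-chain molecule, and the step ends in two molecules. Two bonds break: C8-H8 at the carbon and O3-H3 at the oxygen. One bond forms: H3-H8, between two hydrogens that sit on the neighbouring atoms C8 and O3 of the reactant. C8-O3 rises to a double bond. At the saddle point the reacting atoms C8, O3, H3 and H8 form a ring of four atoms. New in the organic product is the aldehyde group: C8 now bears O3 through a double bond, one hydrogen and the neighbouring carbon, and O3 bears C8 alone.

Measured from the minimum at the reactant end of the path, the two barriers share one level, B3LYP-D3(BJ)/def2-SVP, which also gave geometries and harmonic frequencies; the gas counts as ideal, 1 atm, 298.15 K; in this class one molecule passes through the saddle point. To the electronic barrier are added the changes in zero-point energy and thermal enthalpy and the entropy term, which is minus the temperature times the change in entropy. The electronic barrier of this step, 97.6 kcal/mol, becomes 91.5 kcal/mol in free energy: the correction amounts to -6.1 kcal/mol. Counted over 102 of the class's steps, the correction has a median of -5.9 kcal/mol; the middle four fifths reach from -6.9 kcal/mol to -5.4 kcal/mol; the step told here lies inside that range. Taking 5.9 kcal/mol off the electronic barrier of each of these steps gave the one in free energy to within 1.0 kcal/mol in at least four cases in five: the margin to keep. Here: 91.7 kcal/mol with the median correction, 91.5 kcal/mol by the calculation: 0.2 kcal/mol apart, inside the margin.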